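Which bonds does `C[C:4]#[N+:5][CH2-:1].C[C:8]#[C:3]C1CCC1>>C[C:4]1=[N:5][CH2:1][C:3](C2CCC2)=[C:8]1C` make and break, and what barrier does the calculation give for this step?

As drawn, from left to right, this step is a 1,3-dipolar cycloaddition of a nitrile ylide to an alkyne.

Two bonds have to be made, C4-C8 and C1-C3, and none has to be broken outright. In the ylide `C[C:4]#[N+:5][CH2-:1]`, C1 is a methylene end with two hydrogens and a formal negative charge, bonded to N5, which bears the formal positive charge. N5 is joined by a triple bond to C4, and C4 carries a methyl group. In the alkyne `C[C:8]#[C:3]C1CCC1`, C8 carries a methyl group and C3 a cyclobutyl group, a four-membered ring attached through one of its carbons. The C8-C3 bond drops to a double bond, and the carbon-nitrogen triple bond of the ylide becomes a double bond as well. The product `C[C:4]1=[N:5][CH2:1][C:3](C2CCC2)=[C:8]1C` has a new five-membered ring with no formal charges: C1 is a ring methylene between N5 and C3, C3 and C8 are the two ends of the ring's carbon-carbon double bond, and C4 bears a double bond to N5.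

Counted from the separated molecules: electronic energies, gas phase, geometries from B3LYP-D3(BJ)/def2-SVP throughout. This step's barrier reads 11.3 kcal/mol at M06-2X/def2-TZVP and 10.7 kcal/mol at ωB97M-V/def2-TZVP, a move by -0.6 kcal/mol. The 143 steps of its class computed alike show -0.4 kcal/mol in the median for that change, eight of ten between -0.7 kcal/mol and 0.0 kcal/mol: this step lies inside that span. The class's median move is small, -0.4 kcal/mol, so it is the allowance that counts; for a next step of this class computed alike, add the class's median to its barrier at M06-2X/def2-TZVP and allow 0.4 kcal/mol either way for the barrier at ωB97M-V/def2-TZVP: eight of ten or more of the counted steps lay inside. With nothing added this step's barriers at M06-2X/def2-TZVP and at ωB97M-V/def2-TZVP lie 0.6 kcal/mol apart; the class's median added gives a sum of 10.9 kcal/mol, 0.2 kcal/mol away: within the allowance. This step is not among the 143 steps counted.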